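On seeing `[CH:9]#[N+:4][NH-:7].FC(F)C[C:8]#[CH:6]>>FC(F)C[c:8]1[cH:9][n:4][nH:7][cH:6]1`, the forecaster thought that C9-C8 and N7-C6 would form in one transition state. The step drawn here, read from left to right, is a 1,3-dipolar cycloaddition of a nitrile imine to an alkyne. Partner A is `[CH:9]#[N+:4][NH-:7]`, which bears N4, N7 and C9, and partner B is `[CH:6]#[C:8]CC(F)F`, which bears C6 and C8. In partner A, C9 is triple-bonded to N4, which carries the positive formal charge, and N7 carries the negative one. In partner B, C6 is the terminal carbon of the triple bond, and C8 carries the chain with the two fluorine atoms. The drawn product joins C9 to C8 and N7 to C6, so a five-membered ring closes.

The forecaster pictured two linear molecules meeting with both forming bonds long. It reasoned that the fluorinated chain would act on the triple bond only by a weak inductive pull through one saturated carbon. It concluded that this pull would make C6 the more electrophilic alkyne carbon. The forecaster judged that a partner with its filled orbital concentrated on carbon would prefer to put C9 on C6. It inferred that the connection as drawn was the less favoured of the two. The substituent on C8 should also add a cost at the C9-C8 contact. The forecaster expected a barrier somewhat above that of the unsubstituted parent pair. It reasoned that the entropic cost of bringing two molecules together would add a further amount to the free-energy barrier. The forecaster reasoned that C9 would be the most reactive end of partner A and would meet the substituted carbon; it expected the two forming bonds to have similar lengths, with C9-C8 a little shorter than N7-C6. The forecaster expected a strongly exergonic step since the product ring would be built from a triple bond and a dipole. It concluded that the transition state should lie early along the path.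

For the energies of the calculation, the level is B3LYP-D3(BJ)/def2-TZVP//B3LYP-D3(BJ)/def2-SVP in the gas phase, the energies are given in free energy (harmonic, 1 atm) and a barrier is counted from the separated molecules, unless something else is named. What does it cost to bring the two molecules into their saddle-point shapes? The electronic distortion energy of partner B at B3LYP-D3(BJ)/def2-SVP in the gas phase, 6.0 kcal/mol, is smaller than that of partner A, 10.5 kcal/mol. The electronic balance of the step closes with the attraction between the two reshaped molecules: the 10.5 kcal/mol of electronic energy to distort partner A, the 6.0 kcal/mol of electronic energy to distort partner B and the electronic interaction energy of -9.9 kcal/mol between them add up to the barrier of 6.6 kcal/mol in electronic energy above the separated molecules at B3LYP-D3(BJ)/def2-SVP in the gas phase. How high is the climb once free energy is counted? The calculation arrives at a 20.6 kcal/mol barrier above the separated molecules, in free energy (harmonic, 1 atm) at B3LYP-D3(BJ)/def2-TZVP//B3LYP-D3(BJ)/def2-SVP in the gas phase. The blind forecast of 22.0 kcal/mol for the barrier in free energy (harmonic, 1 atm) above the separated molecules at B3LYP-D3(BJ)/def2-TZVP//B3LYP-D3(BJ)/def2-SVP in the gas phase proved 1.4 kcal/mol too high, which counts as a hit. For the step as a whole, the computed figure is a reaction energy that comes to -82.9 kcal/mol between the separate, relaxed molecules of the two sides, in free energy (harmonic, 1 atm) at B3LYP-D3(BJ)/def2-TZVP//B3LYP-D3(BJ)/def2-SVP in the gas phase.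

Which frontier orbitals face each other across the two molecules? Partner A has the HOMO of partner A at -6.5 eV at B3LYP-D3(BJ)/def2-SVP and the LUMO of partner A at -0.7 eV at B3LYP-D3(BJ)/def2-SVP. Partner B has the HOMO of partner B at -7.8 eV at B3LYP-D3(BJ)/def2-SVP and the LUMO of partner B at 0.7 eV at B3LYP-D3(BJ)/def2-SVP. Across the pair, the gap from the HOMO of partner A to the LUMO of partner B at B3LYP-D3(BJ)/def2-SVP, 7.2 eV, and the gap from the HOMO of partner B to the LUMO of partner A at B3LYP-D3(BJ)/def2-SVP, 7.1 eV, are about the same.

The geometry of the saddle point comes next. The optimised structure has a C9-C8 distance of 2.32 Å at the transition state. The forecast of 2.25 Å for C9-C8 proved 0.07 Å too short, which counts as a hit. The other new contact stands at an N7-C6 distance of 2.39 Å. The forecast of 2.35 Å for N7-C6 proved 0.04 Å too short, which counts as a hit. Both contacts finish as bonds of the ring, with a C9-C8 distance of 1.42 Å at the product end of the path and an N7-C6 distance of 1.36 Å.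

How far has the electronic structure moved at that point? For this question, the charges are IAO charges and the bond orders are of Wiberg's kind, in the IAO basis, at B3LYP-D3(BJ)/def2-SVP. The bond order of C9-C8 at the transition state, 0.23, and that of N7-C6, 0.21, are about the same. Within the old framework, the computed structure has a bond order of 1.50 for N4-N7 at the transition state, a bond order of 2.13 for C9-N4 and a bond order of 2.63 for C8-C6. And where does the charge go? Partner A has given up 0.04 e of charge at the transition state, and partner B has taken up 0.04 e of charge at the transition state. On C9, the calculation sets a charge of -0.25 e on C9 at the reactant end of the path beside a charge of -0.15 e on C9 at the transition state. On N7, the corresponding pair is a charge of -0.38 e on N7 at the reactant end of the path and a charge of -0.34 e on N7 at the transition state.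

The last question is the position of the saddle point along the path. C9-C8 has covered 18% of the way to its product bond order, and N7-C6 has covered 16% of the way to its product bond order. The two forming bonds have made 17% of their change in bond order on average. C9-C8 and N7-C6 are about equally far along at the transition state. The blind forecast that the transition state would be early holds: this is an early transition state.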